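What does the step `N(c1c(F)cc(c(C)c1F)F)C(=O)N(c1[c:1]c(c(C)cc1)-c1nc2c([nH]1)cnn2Cc1ccc(OC)cc1)C[CH:7]=[CH2:9]>>c1c(C)c(-c2nc3c(cnn3Cc3ccc(cc3)OC)[nH]2)[c:1]2[C@@H:7](CN(c2c1)C(Nc1c(c(c(F)cc1F)C)F)=O)[CH2:9]` cost in energy, and where does it finish?

In kind, the step is a closure of a five-membered ring by an aryl radical at an allyl group.

In the reactant, C1 is the ring carbon that carries the unpaired electron and no hydrogen. It stands between the ring carbon bearing the urea nitrogen and the ring carbon bearing the fused heterocycle. That nitrogen also carries the allyl group through its methylene carbon. C7 is the inner alkene carbon of this group, and C9 is its terminal carbon. Which bonds change? C7-C1 forms, and no bond breaks as drawn. C9-C7 becomes single, and the product carries the unpaired electron on C9. The new ring holds C1, C7, the methylene carbon, the nitrogen and the ring carbon bearing that nitrogen.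

How long are the two bonds at the transition state? The double bond of the reactant has C9-C7 at 1.33 Å at the path's reactant end. The forming bond shows C7-C1 at 2.29 Å in the transition structure, with a C9-C7 separation of 1.35 Å in the transition state. The product has C7-C1 measuring 1.52 Å at the path's end, alongside a C9-C7 distance of 1.49 Å in the path's last minimum.

Now the energies. For these, barriers start from the reactant-side minimum, in gas-phase free energy (Grimme's treatment of low modes, 1 atm and 298 K). Behind the structures and energies stands a neural network potential, OrbMol v2. How high is the step? The calculation shows a barrier that comes to 5.1 kcal/mol. And where does the step finish? The product side carries a reaction energy that comes to -30.5 kcal/mol between the minima at either end. The path began from a single initial conformer. The potential was built to copy ωB97M-V with def2-TZVPD.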